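Which bonds have to be made and broken in `COC(=O)C[N+:5](=[CH2:3])[O-:8].FC(F)[C:1]#[CH:4]>>COC(=O)C[N:5]1[CH2:3][C:1](C(F)F)=[CH:4][O:8]1`? Two bonds form, C3-C1 and O8-C4, and the drawing shows none that breaks outright. As drawn, from left to right, this step is a 1,3-dipolar cycloaddition of a nitrone to an alkyne.

Let us walk round the atoms, and you keep the drawing in front of you. What does the nitrone bring? Its reacting unit is the chain of C3, N5 and O8. C3 is a methylene end, carrying two hydrogens and double-bonded to N5. N5 bears the formal positive charge, and O8, singly bonded to N5, bears the formal negative charge. What else does N5 carry? Its remaining substituent is a methylene group, and that methylene is joined to the carbonyl carbon of a methyl ester. The ester group therefore stands one carbon away from N5, and it stands on neither C3 nor O8.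

And the alkyne? Its triple bond runs between C1 and C4. C4 is the terminal carbon, and it carries one hydrogen. C1 carries the difluoromethyl group, so two fluorines stand on the carbon next to C1.

Which end of the alkyne goes to which end of the nitrone? Read the labels. C3 bonds to C1, the carbon with the difluoromethyl group, and O8 bonds to C4, the carbon with the hydrogen.

What becomes of the multiple bonds? C3-N5 drops to a single bond. C1-C4 drops to a double bond. The drawn product has no formal charges on N5 and O8.

Now count round the product, and you get N5, C3, C1, C4, O8 and back to N5: a neutral ring of five atoms. In that ring C3 is a methylene between N5 and C1. C1 keeps the difluoromethyl group and is double-bonded to C4. C4 keeps its hydrogen and is joined to O8, and O8 is joined to N5. N5 keeps its side chain with the ester group.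

And at the saddle point? There the reacting atoms form a ring of five atoms.

Counted from the complex of the two partners, the energies are electronic, at B3LYP-D3(BJ)/def2-SVP in the gas phase; how far a bond has come is measured by the share made of its change in Wiberg bond order from end to end of the path. This step's barrier is 10.2 kcal/mol and its reaction energy -50.2 kcal/mol. At the saddle point C3-C1 measures 2.27 Å (bond order 0.29) and O8-C4 measures 2.10 Å (bond order 0.32). There the two forming bonds have come 28% of their way on the mean; in its class, 258 steps computed alike, the median is 31% and eight of ten lie between 28% and 33%: this step lies at the lower edge of that span, within a point of its end. Up to a reaction energy of -43.2 kcal/mol, their median, these steps make up the more downhill half, with saddle points at a median of 29%; the other half at 32%: in this class the bonds have come less far at the saddle points of the more downhill steps; this step is of the more downhill half. From class to class: of the 167 classes computed alike, the third whose median reaction energies are the most downhill (-107.9 kcal/mol to -35.0 kcal/mol) has its classes' saddle points at a median of 26%, the middle third 39%, the third at the uphill end (-7.8 kcal/mol to +38.4 kcal/mol) 51%; this step's class, at -43.2 kcal/mol, is of the first third; for related steps textbooks know this direction, the more downhill the earlier the saddle point, as the Hammond postulate. In this step's class the bonds have come within 3 points of the class's median in eight of ten or more of the steps: so much to allow for on a next step of the class; less far the more downhill that next step is.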